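Three bonds have to be made or broken in `COC(=O)c1ccc([C@@H:4]2[CH:3]=[CH:10][CH2:5][CH:9]=[CH:11]2)cc1>>COC(=O)c1ccc(-[c:4]2[cH:3][cH:10][cH:5][cH:9][cH:11]2)cc1.[H][H]`: H4-H5 forms, H4-C4 breaks and C5-H5 breaks. The step drawn here, read from left to right, is a loss of dihydrogen from a cyclohexa-1,4-diene to an arene. One molecule goes in and two come out. The reactant holds two six-membered carbon rings, and the reaction happens in one of them. In that ring, C3-C10 and C9-C11 are the two double bonds, and C4 and C5 are the two saturated carbons. They face each other across the ring: going round from C4, one side runs through C3 and C10 to C5, and the other through C11 and C9 to C5. C4 bears H4 and the second ring, a benzene ring. That benzene ring carries a methyl ester group at the position para to C4. C5 is a methylene carbon: it bears H5 and a second hydrogen, and no other group. C3, C10, C9 and C11 each bear one hydrogen.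

The two hydrogens that leave therefore start on different carbons, H4 on the carbon with the aryl group and H5 on the methylene carbon. The second hydrogen on C5 stays where it is, and the aryl group stays on C4 with its ester group untouched. The ring keeps all six of its carbons, but its bonds change as well. C4-C3, C4-C11, C10-C5 and C5-C9, all single as drawn in the reactant, each gain double-bond character, and C3-C10 and C9-C11, double as drawn, give up double-bond character.

What is new in the product is a second benzene ring, linked to the first through C4. C4 now bears no hydrogen and C5 bears one, and H4 and H5 leave as a molecule of dihydrogen.

Counted from the reactant at its lowest located minimum; in this class one molecule passes through the saddle point; all at B3LYP-D3(BJ)/def2-SVP, geometries and harmonic frequencies too, as an ideal gas at 298.15 K and 1 atm. The Gibbs free energy of activation is the electronic barrier plus the changes in zero-point energy and thermal enthalpy, plus the entropy term, which is minus the temperature times the change in entropy. A correction of -4.0 kcal/mol leads from 45.2 kcal/mol in electronic energy to 41.2 kcal/mol in free energy. 74 reactions counted for the class: a median correction of -4.0 kcal/mol, four in five between -4.3 kcal/mol and -3.5 kcal/mol; here it lies inside that range. For a further reaction of the class: its electronic barrier less 4.0 kcal/mol, margin 0.5 kcal/mol: enough in at least four of five counted reactions. For this reaction the median correction gives 41.2 kcal/mol, the computed barrier 41.2 kcal/mol: a gap of 0.0 kcal/mol, inside the margin.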